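`COC(=O)C[NH+:8](CC(=O)OC)[BH3-:4].O=[C:6]=[O:3]`

N8 carries H8, B4 and two arms, each a methylene group ending in a methyl ester. B4 carries H4 and two further hydrogens. The partner is carbon dioxide, with C6 between O3 and a second oxygen. Drawn in full, the step is `COC(=O)C[NH+:8](CC(=O)OC)[BH3-:4].O=[C:6]=[O:3]>>COC(=O)C[N:8](CC(=O)OC)[BH2:4].O=[CH:6][OH:3]`. The step drawn here, read from left to right, is a transfer of two hydrogens from an amine borane to carbon dioxide.

Which bonds must change? Two bonds form, H8-O3 and H4-C6. Two break, H8-N8 and B4-H4. C6-O3 drops to a single bond.

How high should the barrier be? The forecaster reasoned that the ester arms would pull electron density away from N8. That pull should make H8 more acidic and ease its move to O3. The same pull should also make H4 less hydridic and slow its delivery to C6. The forecaster judged the hydride transfer to be the harder part of the step. It expected a barrier near that of simpler amine boranes or slightly above it.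

What should the whole step release or cost? The forecaster reasoned that losing two hydrogens from the amine borane would be mildly downhill. Adding them across carbon dioxide should be close to thermoneutral and slightly uphill. It expected the two contributions to roughly cancel and the step to end slightly exothermic.

How high is the barrier in the calculation? What follows is electronic energy at ωB97M-V/def2-TZVP on geometries from B3LYP-D3(BJ)/def2-SVP in the gas phase wherever nothing else is named, with each barrier counted from the separated molecules. The calculation gives a barrier of 28.3 kcal/mol in electronic energy above the separated molecules at ωB97M-V/def2-TZVP//B3LYP-D3(BJ)/def2-SVP in the gas phase. The blind forecast of 27.0 kcal/mol for the barrier in electronic energy above the separated molecules at ωB97M-V/def2-TZVP//B3LYP-D3(BJ)/def2-SVP in the gas phase came out 1.3 kcal/mol too low, which counts as a hit.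

What becomes of that number in other kinds of energy? First comes a barrier of 26.1 kcal/mol in electronic energy with zero-point energy above the separated molecules at ωB97M-V/def2-TZVP//B3LYP-D3(BJ)/def2-SVP in the gas phase. Next comes a barrier of 25.6 kcal/mol in enthalpy above the separated molecules at ωB97M-V/def2-TZVP//B3LYP-D3(BJ)/def2-SVP in the gas phase. The free energy stands at a barrier of 36.1 kcal/mol in free energy (harmonic, 1 atm) above the separated molecules at ωB97M-V/def2-TZVP//B3LYP-D3(BJ)/def2-SVP in the gas phase. A change of standard state brings a barrier of 34.2 kcal/mol in free energy (harmonic, 1 M) above the separated molecules at ωB97M-V/def2-TZVP//B3LYP-D3(BJ)/def2-SVP in the gas phase.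

The treatment of low modes after Grimme gives each vibration an entropy between that of a harmonic oscillator and that of a free rotor, closer to the rotor the softer the vibration, while zero-point energy and enthalpy stay harmonic. That treatment yields a barrier of 36.9 kcal/mol in free energy (low modes after Grimme, 1 atm) above the separated molecules at ωB97M-V/def2-TZVP//B3LYP-D3(BJ)/def2-SVP in the gas phase. Its counterpart at the other standard state is a barrier of 35.0 kcal/mol in free energy (low modes after Grimme, 1 M) above the separated molecules at ωB97M-V/def2-TZVP//B3LYP-D3(BJ)/def2-SVP in the gas phase.

What does the choice of level do? The barrier in electronic energy above the separated molecules in the gas phase, always with the saddle point and the minima on both sides as optimised at B3LYP-D3(BJ)/def2-SVP, comes to 20.3 kcal/mol at B3LYP-D3(BJ)/def2-SVP, 27.0 kcal/mol at M06-2X/def2-TZVP, 22.8 kcal/mol at PBE0-D3(BJ)/def2-TZVP, 24.2 kcal/mol at ωB97X-D/def2-SVP and 28.3 kcal/mol at ωB97M-V/def2-TZVP. Set against B3LYP-D3(BJ)/def2-SVP, M06-2X/def2-TZVP//B3LYP-D3(BJ)/def2-SVP raises the barrier, counted from the separated molecules, by 6.7 kcal/mol, both in electronic energy in the gas phase. Set against B3LYP-D3(BJ)/def2-SVP, PBE0-D3(BJ)/def2-TZVP//B3LYP-D3(BJ)/def2-SVP raises the barrier, counted from the separated molecules, by 2.5 kcal/mol, both in electronic energy in the gas phase. Set against B3LYP-D3(BJ)/def2-SVP, ωB97X-D/def2-SVP//B3LYP-D3(BJ)/def2-SVP raises the barrier, counted from the separated molecules, by 3.8 kcal/mol, both in electronic energy in the gas phase.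

And the surrounding medium? Going from the gas phase to a conductor-like polarizable continuum model of acetonitrile at B3LYP-D3(BJ)/def2-SVP, in electronic energy, raises the barrier, counted from the separated molecules, by 1.7 kcal/mol, and going from the gas phase to the SMD (solvation model based on density) continuum model of acetonitrile at B3LYP-D3(BJ)/def2-SVP, in electronic energy, raises the barrier, counted from the separated molecules, by 2.3 kcal/mol. Going from the gas phase to a conductor-like polarizable continuum model of toluene at B3LYP-D3(BJ)/def2-SVP, in electronic energy, raises the barrier, counted from the separated molecules, by 1.1 kcal/mol, and going from the gas phase to the SMD (solvation model based on density) continuum model of toluene at B3LYP-D3(BJ)/def2-SVP, in electronic energy, raises the barrier, counted from the separated molecules, by 1.1 kcal/mol.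

Where does the step lead? The path ends with a -2.0 kcal/mol reaction energy in electronic energy between the minima at the two ends of the path at ωB97M-V/def2-TZVP//B3LYP-D3(BJ)/def2-SVP in the gas phase. The geometry's own level gives a -4.8 kcal/mol reaction energy in electronic energy between the minima at the two ends of the path at B3LYP-D3(BJ)/def2-SVP in the gas phase. The step also has a 1.7 kcal/mol reaction energy in electronic energy between the separate, relaxed molecules of the two sides at ωB97M-V/def2-TZVP//B3LYP-D3(BJ)/def2-SVP in the gas phase. The blind forecast of -4.0 kcal/mol for the reaction energy in electronic energy between the separate, relaxed molecules of the two sides at ωB97M-V/def2-TZVP//B3LYP-D3(BJ)/def2-SVP in the gas phase came out 5.7 kcal/mol too low.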